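`CCOC(=O)[N-:8]/[N+:3](C)=[N:6]/C.C[CH:7]=[CH2:4]`

Five atoms in a ring, that is where I start: N8, N3, N6, C4 and C7, closed up in an endo transition state. I write the step down as drawn: `CCOC(=O)[N-:8]/[N+:3](C)=[N:6]/C.C[CH:7]=[CH2:4]>>CCOC(=O)[N:8]1[N:3](C)[N:6](C)[CH2:4][C@@H:7]1C`

The step drawn here, read from left to right, is a 1,3-dipolar cycloaddition of an azimine to an alkene.

Now I read the left side, atom by atom. The chain of three nitrogens runs N8, N3, N6. N8 bears the ester group and the formal negative charge. N3 bears a methyl group and the formal positive charge. N6 is double-bonded to N3 and bears the other methyl group. The alkene is propene: C7 carries its methyl group, and C4 is the methylene end. The right side has a five-membered ring, with N8 bonded to C7 and N6 bonded to C4.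

That gives me my list. Two new bonds have to form, N6-C4 on one side and N8-C7 on the other. N6-N3 drops to a single bond. C4-C7 drops to a single bond. What stays open is how the path runs from these structures to that ring. I need my terms fixed, so I fix them now. Unless something else is named, an energy here is an electronic energy at B3LYP-D3(BJ)/def2-SVP in the gas phase, and a barrier is counted from the complex of the two partners. By bond order is meant the Wiberg bond order in the IAO basis, by charge the IAO charge.

The pairs to look at are N6 with C4 and N8 with C7. I read them near the reactant end. At 2% of the stretch of the path in which the bonds change the electronic energy at B3LYP-D3(BJ)/def2-SVP in the gas phase is 5.9 kcal/mol above the complex of the two partners, with N6-C4 at 2.65 Å (bond order 0.06), N8-C7 at 2.69 Å (0.05).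

Now the top of the climb. Where does the transition state lie? The transition state lies at 48% of the stretch of the path in which the bonds change. How far have the bond changes come there? Judged by how far the bond changes have come, the transition state is early. How high does it stand? The climb comes out as a 14.1 kcal/mol barrier in electronic energy above the complex of the two partners at B3LYP-D3(BJ)/def2-SVP in the gas phase. Beside it I set an 18.3 kcal/mol barrier in electronic energy above the complex of the two partners at ωB97M-V/def2-TZVP//B3LYP-D3(BJ)/def2-SVP in the gas phase.

Which of the two new bonds has come further at that point? At the transition state, N6-C4 and N8-C7 are about equally far along. And over the whole stretch, do N6-C4 and N8-C7 change together or one after the other? Along the path N6-C4 and N8-C7 change together. I pin that down on each bond in turn. N6-C4 is half changed at 56% of the stretch of the path in which the bonds change, and N8-C7 is half changed at 59% of that stretch.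

I go on beyond the saddle point and look again at the same two pairs, N6 with C4 and N8 with C7. At 74% of the stretch of the path in which the bonds change the electronic energy at B3LYP-D3(BJ)/def2-SVP in the gas phase is 4.5 kcal/mol above the complex of the two partners, with N6-C4 at 1.83 Å (bond order 0.75), N8-C7 at 1.90 Å (0.65). The point at 74% of that stretch is not the path's end: its energy stands 37.6 kcal/mol above the minimum at the product end of the path. The step as a whole carries a -33.1 kcal/mol reaction energy in electronic energy between the minima at the two ends of the path at B3LYP-D3(BJ)/def2-SVP in the gas phase.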